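How close can a forecast made from the structures alone come for this step?

Let us begin with what the forecaster could see, and what it could not. It had the structures, the bonds that change, the level and the medium in front of it, and it had no number of the calculation. Here is the step as drawn: `C/[N:2]=[CH:9]/[CH:4]=[C:7](/C(F)(F)F)[O:6][SiH:1](C)C>>C[N:2](/[CH:9]=[CH:4]\[C:7](C(F)(F)F)=[O:6])[SiH:1](C)C`

The step drawn here, read from left to right, is a 1,5-shift of a silyl group from oxygen to nitrogen.

Read the left side along the chain. Si1 carries a hydrogen and two methyl groups and is bonded to O6. O6 is bonded to C7, which also bears the trifluoromethyl group. C7 is joined by a double bond to C4, C4 by a single bond to C9, and C9 by a double bond to N2, which bears a methyl group. On the right side, Si1 is bonded to N2 and O6 is doubly bonded to C7. So N2-Si1 forms and O6-Si1 breaks. C9-C4 rises to a double bond, C7-O6 rises to a double bond, N2-C9 drops to a single bond, and C4-C7 drops to a single bond.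

From these structures the forecaster pictured a silicon partly bound to both O6 and N2 at the transition state. It reasoned that the carbon chain would simply relay the electron shift. It thought the trifluoromethyl group on C7 would weaken the hold of O6 on silicon. It argued that the step would still cost energy because the chain would have to fold and a strong bond would have to break in part. The forecaster concluded that the transition state would be central because the forming silicon-nitrogen bond would have to advance enough to make up for the strong silicon-oxygen bond. It expected the silicon-oxygen distance to be stretched and the silicon-nitrogen distance to be somewhat longer than a normal single bond.

Now turn to the calculation, and start with the geometry. The saddle point between the two ends has a single imaginary frequency of 104i cm-1. For the bond that breaks, the calculation has O6-Si1 measuring 1.72 Å at the reactant end of the path and then O6-Si1 measuring 1.87 Å at the transition state. The forecast of 2.02 Å for O6-Si1 came out 0.15 Å too long, which counts as a hit.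

For the bond that forms, the optimised structure has N2-Si1 measuring 2.07 Å. The forecast of 2.12 Å for N2-Si1 came out 0.05 Å too long, which counts as a hit. Then comes N2-Si1 measuring 1.85 Å at the product end of the path.

How far have the bonds come at the saddle point? For what follows, charges are IAO charges and bond orders are Wiberg bond orders in the IAO basis, at B3LYP-D3(BJ)/def2-SVP. The two bonds to silicon show a bond order of 0.47 for N2-Si1 at the transition state and a bond order of 0.48 for O6-Si1. Along the chain stand a bond order of 1.24 for C9-C4 and a bond order of 1.31 for C7-O6. Beside them stand a bond order of 1.64 for N2-C9 and a bond order of 1.50 for C4-C7.

Put as progress, N2-Si1 has covered 62% of the way to its product bond order, while O6-Si1 has covered 35% of the way to its product bond order. The two forming and breaking bonds have made 49% of their change in bond order on average. On where the saddle point stands along the path, the blind forecast that the transition state would be central holds: the saddle point is central. Of the stretching of the two forming and breaking bonds in the imaginary mode, N2-Si1 makes up 66%.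

Look at the charges as well. The calculation assigns a charge of 1.16 e on Si1 at the reactant end of the path and a charge of 1.09 e on Si1 at the transition state. Nitrogen has a charge of -0.27 e on N2 at the reactant end of the path and a charge of -0.26 e on N2 at the transition state.

That leaves the energies, and they need a convention: barriers are counted from the minimum at the reactant end of the path; unless something else is named they are given in enthalpy, in the gas phase, at ωB97X-D/def2-TZVP//B3LYP-D3(BJ)/def2-SVP. Between the two ends, the calculation places a reaction energy in enthalpy between the minima at the two ends of the path at ωB97X-D/def2-TZVP//B3LYP-D3(BJ)/def2-SVP in the gas phase that comes to 2.1 kcal/mol.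

The climb itself comes out as a barrier in enthalpy above the minimum at the reactant end of the path at ωB97X-D/def2-TZVP//B3LYP-D3(BJ)/def2-SVP in the gas phase that comes to 5.9 kcal/mol. The blind forecast of 23.0 kcal/mol for the barrier in enthalpy above the minimum at the reactant end of the path at ωB97X-D/def2-TZVP//B3LYP-D3(BJ)/def2-SVP in the gas phase came out 17.1 kcal/mol too high.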